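`CO/[CH:4]=[CH:7]/[CH:6]=[O:1].C[C:5](C)=[CH2:8]`

Two new bonds have to be made in this step, C4-C8 and O1-C5: `CO/[CH:4]=[CH:7]/[CH:6]=[O:1].C[C:5](C)=[CH2:8]>>CO[C@@H:4]1[CH:7]=[CH:6][O:1][C:5](C)(C)[CH2:8]1`. Nothing on the left is cut outright. C4-C7, C6-O1 and C8-C5 each drop to a single bond, and C7-C6 rises to a double bond. The step drawn here, read from left to right, is a hetero-Diels-Alder reaction of a heterodiene with an alkene. The product is a six-membered ring with one oxygen in it. The methoxy group stays on C4, and both methyl groups end up on C5.

A chemist planning this wants one figure for the barrier, and one saddle point offers several. Which kind of energy goes with that figure? Where does the count start, at the two separate molecules or at the complex they form? And where does the step lead?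

What follows is electronic energy at ωB97M-V/def2-TZVP on geometries from B3LYP-D3(BJ)/def2-SVP in the gas phase, with each barrier counted from the separated molecules, wherever nothing else is named. This step faces a barrier that comes to 24.9 kcal/mol above the separated molecules, in electronic energy at ωB97M-V/def2-TZVP//B3LYP-D3(BJ)/def2-SVP in the gas phase.

Even in its lowest state every molecule keeps some vibration, and the energy of that vibration is the zero-point energy. With that term included, the calculation arrives at a barrier that comes to 26.4 kcal/mol above the separated molecules, in electronic energy with zero-point energy at ωB97M-V/def2-TZVP//B3LYP-D3(BJ)/def2-SVP in the gas phase. Enthalpy is the next kind of energy, and with it the step shows a barrier that comes to 25.5 kcal/mol above the separated molecules, in enthalpy at ωB97M-V/def2-TZVP//B3LYP-D3(BJ)/def2-SVP in the gas phase. Next comes free energy, where the step has a barrier that comes to 39.2 kcal/mol above the separated molecules, in free energy (harmonic, 1 atm) at ωB97M-V/def2-TZVP//B3LYP-D3(BJ)/def2-SVP in the gas phase. With the low modes handled separately, the step carries a barrier that comes to 39.6 kcal/mol above the separated molecules, in free energy (low modes after Grimme, 1 atm) at ωB97M-V/def2-TZVP//B3LYP-D3(BJ)/def2-SVP in the gas phase. The standard state is the last term to vary, and the harmonic treatment then shows a barrier that comes to 37.3 kcal/mol above the separated molecules, in free energy (harmonic, 1 M) at ωB97M-V/def2-TZVP//B3LYP-D3(BJ)/def2-SVP in the gas phase. The low-mode treatment on that same standard state comes out as a barrier that comes to 37.7 kcal/mol above the separated molecules, in free energy (low modes after Grimme, 1 M) at ωB97M-V/def2-TZVP//B3LYP-D3(BJ)/def2-SVP in the gas phase.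

Every figure so far starts from the separated molecules. The other starting point is the complex of the two, the minimum at the reactant end of the path. Counted this way, the step has a barrier that comes to 28.2 kcal/mol above the complex of the two partners, in electronic energy at ωB97M-V/def2-TZVP//B3LYP-D3(BJ)/def2-SVP in the gas phase. The same zero in free energy carries a barrier that comes to 32.0 kcal/mol above the complex of the two partners, in free energy (harmonic, 1 M) at ωB97M-V/def2-TZVP//B3LYP-D3(BJ)/def2-SVP in the gas phase. How far apart do the two zeros lie? Counted from the complex of the two partners the barrier in electronic energy at B3LYP-D3(BJ)/def2-SVP in the gas phase is 5.7 kcal/mol higher than counted from the separated molecules. The depth of the complex is no sharp number here: in a double-zeta basis close partners borrow each other's basis functions, and that lowers both the complex and the transition state by a few kcal/mol against the separated molecules.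

Now the other end of the path, the six-membered ring. The path shows a reaction energy of -16.6 kcal/mol between the minima at the two ends of the path, in electronic energy at B3LYP-D3(BJ)/def2-SVP in the gas phase. The step has a reaction energy of -20.7 kcal/mol between the minima at the two ends of the path, in electronic energy at ωB97M-V/def2-TZVP//B3LYP-D3(BJ)/def2-SVP in the gas phase.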